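A dimethylboryl group and a six-membered nitrogen ring stand on neighbouring carbons of a five-membered ring in the step `C[B:4](C)[C@H:7]1[CH:9]=[CH:3][CH:1]=[C:2]1c1ccncc1>>C[B:4](C)[C@@:2]1(c2ccncc2)[CH:7]=[CH:9][CH:3]=[CH:1]1`. In the reactant, `C[B:4](C)[C@H:7]1[CH:9]=[CH:3][CH:1]=[C:2]1c1ccncc1`, boron B4 is bonded to two methyl carbons and to the ring carbon C7. C7 is the one saturated carbon of the ring: it carries a hydrogen and B4, and its ring neighbours are C9 and C2. C2 carries the six-membered nitrogen ring, joined through the carbon opposite the ring nitrogen, and it has no hydrogen. C9, C3 and C1 carry one hydrogen each. Going round the ring from C7, the atoms run C9, C3, C1, C2, with double bonds between C9 and C3 and between C1 and C2, so the two double bonds are joined by the single bond between C3 and C1. In the product, `C[B:4](C)[C:2]1(c2ccncc2)[CH:7]=[CH:9][CH:3]=[CH:1]1`, B4 stands on C2, and C2 bears both the boryl group and the six-membered nitrogen ring. C2 is the saturated ring carbon of the product, and C7 carries just its hydrogen. Boron is bonded to three carbons on both sides of the arrow. The boryl group thus passes from one ring carbon to its neighbour: B4-C2 forms and B4-C7 breaks in the same step. The ring bonds answer to this: C7-C9 rises to a double bond and C1-C3 rises to a double bond, while C2-C1 drops to a single bond and C3-C9 drops to a single bond. The ring stays five-membered, and no bond to a hydrogen, to a methyl carbon or within the six-membered nitrogen ring changes. Each number in a solvent rests on single points at the gas-phase geometries, in electronic energy at B3LYP-D3(BJ)/def2-SVP, and is set against the gas phase; the barrier is counted from the minimum at the reactant end of the path; up to 0.5 kcal/mol counts as about the same. The calculation finds for this shift a barrier of 9.5 kcal/mol in the gas phase. In acetonitrile the conductor-like model raises the barrier by 0.2 kcal/mol and SMD raises it by 0.5 kcal/mol: both count as about the same as in the gas phase. In toluene the conductor-like model raises the barrier by 0.1 kcal/mol and SMD raises it by 0.3 kcal/mol: both count as about the same as in the gas phase. Acetonitrile and toluene leave the barrier about where the other does, 0.1 kcal/mol apart, both in the conductor-like model. By charge is meant the IAO charge. As drawn, the labelled atoms are boron B4 and the ring carbons C7, C9, C3, C1 and C2; at them B4-C2 forms, B4-C7 breaks, C7-C9 rises to a double bond, C1-C3 rises to a double bond, C2-C1 drops to a single bond and C3-C9 drops to a single bond. Signs aside, the labelled atoms bear about as much charge at the transition state as at the reactant end of the path. In every 100 steps computed alike whose labelled atoms bear about as much charge, signs aside, at the transition state, acetonitrile in the conductor-like model lowers the barrier in 46, raises it in 18 and leaves it about the same in 36: this step belongs to the 36 with about the same barrier; in SMD acetonitrile leaves this step's barrier about the same.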